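`CO[C:5](=[CH2:9])[CH:7](C)[C:1](=O)[NH2:6]`

Which bonds change in this step, how far is its barrier corrected, and what margin stays for a further step of its class?

As drawn, C7 carries a methyl group, a hydrogen and the amide carbon C1, and it stands next to C5, which carries a methoxy group and a double bond to the methylene end C9: `CO[C:5](=[CH2:9])[CH:7](C)[C:1](=O)[NH2:6]>>CO/[C:5]([CH3:9])=[CH:7]\C.O=[C:1]=[NH:6]`. The class of this step gathers steps that start from one molecule, drawn from two public data sets and recomputed at one level, in each of which, as here, a carbon-hydrogen bond forms, a carbon-carbon bond breaks, a hydrogen-nitrogen bond breaks, a carbon-carbon single bond becomes a double bond, a carbon-nitrogen single bond becomes a double bond and a carbon-carbon double bond becomes a single bond. In the steps of one class the same bonds change and the same ones share an atom; the members have at most 10 non-hydrogen atoms.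

The reactant is one molecule, a primary amide. Its carbonyl carbon C1 is bonded to C7, and its nitrogen N6 bears two hydrogens, one of them H6. C5 and C9 form the double bond of an enol ether, and the chain N6, C1, C7, C5, C9 links the nitrogen to the methylene end. At the saddle point the reacting atoms form a ring of six atoms: H6, N6, C1, C7, C5 and C9.

The N6-H6 bond breaks and the C9-H6 bond forms, and C9 now bears three hydrogens as a methyl group. The C7-C1 bond breaks, and the molecule comes apart into two products. C1-N6 rises to a double bond: in isocyanic acid, C1 bears double bonds to oxygen and to N6, and N6 bears one hydrogen. C7-C5 rises to a double bond and C5-C9 drops to a single bond, which gives the second product, a new enol ether with its double bond between C5 and C7.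

Both barriers count from the minimum at the reactant end of the path, at B3LYP-D3(BJ)/def2-SVP, with geometries and harmonic frequencies of that level, as an ideal gas at 298.15 K and 1 atm; in this class one molecule passes through the saddle point. From electronic to Gibbs free energy a barrier adds three changes: zero-point energy, thermal enthalpy, and entropy times minus the temperature. For this step the calculation gives 42.8 kcal/mol in electronic energy and 40.1 kcal/mol in free energy: its correction is -2.7 kcal/mol. 44 of this class's steps give a median correction of -4.2 kcal/mol; their middle four fifths span -5.0 kcal/mol to -2.7 kcal/mol; the step told here lies at the upper end of that range. An estimate for a further step of the class: its electronic barrier with 4.2 kcal/mol taken off, give or take 1.5 kcal/mol; at least four counted steps in five bear that out. The rule's answer for this step is 38.6 kcal/mol, the calculated barrier 40.1 kcal/mol; they part by 1.5 kcal/mol: inside the margin.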